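The question: how high is the barrier of the step `C[C@:7]1(C2CCC2)[CH:2]=[CH:9][CH2:5][S:1]1(=O)=O>>C/[C:7](C1CCC1)=[CH:2]/[CH:9]=[CH2:5].O=[S:1]=O`, and what does its transition state look like?

The forecaster saw the structures, the bonds that change, the level and the medium; it saw no number of the calculation. The step drawn here, read from left to right, is a cheletropic loss of sulfur dioxide from a 3-sulfolene to a diene.

The drawn reactant has a five-membered ring of S1, C7, C2, C9 and C5. S1 carries two oxygens, C7 bears a methyl group and a cyclobutyl group, C5 is a methylene, and C2 and C9 share the ring double bond. C7-S1 and C5-S1 break. C7-C2 and C9-C5 rise to double bonds, and C2-C9 drops to a single bond.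

The forecaster reasoned that the two carbon-sulfur bonds would lengthen in one concerted motion. Two alkyl groups on C7 should stabilize the developing trigonal centre, and the plain methylene C5 would gain only from conjugation. So the forecaster expected C7-S1 to stretch beyond C5-S1 at the transition state. The forecaster reasoned that unsubstituted rings of this kind would need vigorous heating. It expected the substitution at C7 to lower that barrier somewhat. The forecaster reasoned that both bonds would be only partly broken at the transition state, so it judged that point central.

Now the answer, beginning with the geometry. The bond to the substituted carbon goes from C7-S1 measuring 1.89 Å at the reactant end of the path to C7-S1 measuring 2.46 Å at the transition state. The forecast of 2.55 Å for C7-S1 was 0.09 Å too long, which counts as a hit. The bond to the methylene carbon goes from C5-S1 measuring 1.84 Å at the reactant end of the path to C5-S1 measuring 2.27 Å at the transition state. The forecast of 2.30 Å for C5-S1 was 0.03 Å too long, which counts as a hit.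

Next comes the electronic picture of the saddle point. Charges are IAO charges and bond orders are Wiberg bond orders in the IAO basis, at B3LYP-D3(BJ)/def2-SVP. The two bonds to sulfur show a C7-S1 bond order of 0.26 at the transition state and a C5-S1 bond order of 0.36. Along the carbon chain the same structure has a C7-C2 bond order of 1.34, a C9-C5 bond order of 1.36 and a C2-C9 bond order of 1.51. Sulfur carries 1.87 e on S1 at the reactant end of the path and 1.47 e on S1 at the transition state. The substituted carbon carries -0.13 e on C7 at the reactant end of the path and 0.02 e on C7 at the transition state. The methylene carbon carries -0.44 e on C5 at the reactant end of the path and -0.35 e on C5 at the transition state.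

How far have the breaking bonds come? C7-S1 has made 66% of its change in bond order, and C5-S1 has made 52% of its change in bond order. On average the two breaking bonds stand at 59% of their change in bond order. The step as a whole has a synchronicity of 0.88 at the transition state, and the path runs in one stage. As to where the saddle point stands on the path, the blind forecast that the transition state would be central holds: the saddle point is central.

Now the energies: what follows is free energy (low modes after Grimme, 1 M) at ωB97M-V/def2-TZVP on geometries from B3LYP-D3(BJ)/def2-SVP in the gas phase wherever nothing else is named, with each barrier counted from the minimum at the reactant end of the path. The overall balance of the step comes out as a reaction energy in free energy (low modes after Grimme, 1 M) between the minima at the two ends of the path at ωB97M-V/def2-TZVP//B3LYP-D3(BJ)/def2-SVP in the gas phase that comes to 8.5 kcal/mol. For the climb itself, the calculation has a barrier in free energy (low modes after Grimme, 1 M) above the minimum at the reactant end of the path at ωB97M-V/def2-TZVP//B3LYP-D3(BJ)/def2-SVP in the gas phase that comes to 33.0 kcal/mol. The blind forecast of 29.0 kcal/mol for the barrier in free energy (low modes after Grimme, 1 M) above the minimum at the reactant end of the path at ωB97M-V/def2-TZVP//B3LYP-D3(BJ)/def2-SVP in the gas phase was 4.0 kcal/mol too low.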